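Note to self, for rereading. Start at the reactant end of the path, where no bond has started to change: `CC(C)(C)/[CH:7]=[N+:4](/C)[O-:6].C[C:1]#[CH:9]>>CC(C)(C)[C@H:7]1[N:4](C)[O:6][C:1](C)=[CH:9]1`. The step drawn here, read from left to right, is a 1,3-dipolar cycloaddition of a nitrone to an alkyne.

The nitrone is `CC(C)(C)/[CH:7]=[N+:4](/C)[O-:6]`. Its reacting stretch is three atoms long: C7, N4 and O6, in that order. C7 carries one hydrogen and a tert-butyl group, and a double bond joins it to N4. N4 carries a methyl group and a formal plus charge. O6 is bonded to N4 alone and carries a formal minus charge. So the two ends of the stretch look quite different: a carbon with a tert-butyl group on it at one end, a bare oxygen at the other.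

The alkyne is propyne, `C[C:1]#[CH:9]`. A triple bond joins C1 and C9. C9 is the terminal carbon and bears one hydrogen; C1 bears a methyl group.

Now the pairing, read off the labels. C7 meets C9, the end of the alkyne with the hydrogen on it. O6 meets C1, the end with the methyl group on it. Two bonds form: C7-C9 and O6-C1. C7-N4 drops to a single bond. C9-C1 drops to a double bond. The link between N4 and O6 is drawn as a single line on both sides of the arrow.

The product is `CC(C)(C)[C@H:7]1[N:4](C)[O:6][C:1](C)=[CH:9]1`. It has a five-membered ring, and going round it the atoms are C7, N4, O6, C1 and C9. N4 has three single bonds, to C7, to O6 and to its methyl group, and the formal charges on N4 and O6 are gone. O6 links N4 to C1. C1 still has its methyl group and C9 still has its hydrogen, with the double bond of the ring between them. C7 now holds four different groups: the hydrogen, the tert-butyl group, N4 and C9. It is a stereocentre, drawn here as one enantiomer, and neither reactant has one.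

Between these two ends lies the saddle point, where the reacting atoms form a ring of five atoms.

Counted from the complex of the two partners, the energies are electronic, at B3LYP-D3(BJ)/def2-SVP in the gas phase; how far a bond has come is measured by the share made of its change in Wiberg bond order from end to end of the path. The barrier comes to 19.1 kcal/mol, the reaction energy to -43.8 kcal/mol. The saddle point in numbers: C7-C9 2.20 Å (bond order 0.33) and O6-C1 2.21 Å (bond order 0.26). The 223 steps of its class, computed alike, have a median of 31% for how far the two forming bonds have come at the saddle point, and eight of ten lie between 28% and 33%; here it is 29% on the mean: this step lies at the lower edge of that span, within a point of its end. Cut in two at their median reaction energy, -43.3 kcal/mol, these steps part so: the more downhill half has its saddle points at a median of 29%, the other half at 32%: in this class the bonds have come less far at the saddle points of the more downhill steps; this step is of the more downhill half. Three classes computed alike, in the order of their median reaction energies, each with that median and with the median of how far the bonds have come at its saddle points: this step's class, 223 steps: -43.3 kcal/mol, 31%; a 1,3-dipolar cycloaddition of an azide to an alkene, 434 steps: -21.0 kcal/mol, 35%; a 1,3-dipolar cycloaddition of nitrous oxide to an alkene, 71 steps: +0.9 kcal/mol, 42%. Eight of ten or more of the steps of this step's class keep within 3 points of its median; allow for as much on a next step of the class; less far the more downhill that next step is. At the more reliable ωB97M-V/def2-TZVP the median reaction energy for the 1,3-dipolar cycloaddition of nitrous oxide to an alkene would be about -5 kcal/mol in place of +0.9 kcal/mol, so over half of the steps counted for it are downhill, not uphill.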